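Look at what sits on and next to the reacting atoms in `N#CC[N+:8]([CH-:6][CH:1]=[CH2:2])=[CH2:5]>>N#CC[N:8]1[CH:6]=[CH:1][CH2:2][CH2:5]1`. The step drawn here, read from left to right, is a 1,5-electrocyclisation of a C-vinyl azomethine ylide.

Start at the nitrogen, N8. What does it carry as drawn? Three carbon groups: a cyanomethyl group, the methylene end C5 joined by a double bond, and C6 joined by a single bond. N8 bears the formal positive charge. Where is the negative charge? On C6, a carbon with one hydrogen, and C6 carries the vinyl group, in which C1 bears one hydrogen and stands double-bonded to the methylene end C2. Read along the atoms and you have a chain of five: C5, N8, C6, C1, C2. What else hangs on that chain? Apart from hydrogens, the cyanomethyl group on N8 alone; its cyano group stands one carbon away from N8, outside the chain. The ends, C5 and C2, carry two hydrogens each and no other substituent.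

Now, which bonds change? C5-C2 forms, and this is the one new bond, between the two ends of the chain. N8-C5 drops to a single bond, C1-C2 drops to a single bond, and C6-C1 rises to a double bond. No bond breaks as drawn. What do you get? Neither formal charge remains. The product holds a five-membered ring closed by C5-C2, with its one double bond at C6-C1 and the cyanomethyl group still on N8.

Counted from the reactant at its lowest located minimum: electronic energies, gas phase, geometries from B3LYP-D3(BJ)/def2-SVP throughout. Between B3LYP-D3(BJ)/def2-SVP and ωB97M-V/def2-TZVP this step's barrier moves by -1.4 kcal/mol: from 10.2 kcal/mol to 8.8 kcal/mol. Eight of ten of the 93 steps of its class computed alike show a move between -1.9 kcal/mol and -0.6 kcal/mol, with a median of -1.6 kcal/mol: this step lies inside that span. What to allow for on a next step of this class computed alike: 1.0 kcal/mol around the barrier at B3LYP-D3(BJ)/def2-SVP with the class's median added, as in eight of ten or more of these steps. On this step itself 10.2 kcal/mol with the median added gives 8.6 kcal/mol, 0.2 kcal/mol from the 8.8 kcal/mol at ωB97M-V/def2-TZVP: within that allowance; without the median added the miss is 1.4 kcal/mol; this step is one of the 93 steps counted.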